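Take the groups on the reacting atoms as you see them in `C/[N+:5]([CH2-:6])=[CH:9]/c1ccccc1.CC(=O)[C:3]#[CH:8]>>CC(=O)[C:3]1=[CH:8][CH2:6][N:5](C)[C@H:9]1c1ccccc1`. What sits on C9? A phenyl group and a hydrogen, and C9 is joined to N5 by a double bond. What sits on N5? A methyl group, and the atom carries a formal positive charge. Its remaining neighbour is C6, a methylene end with a formal negative charge. So the left-hand molecule has three atoms in a row, C9, N5 and C6, with the phenyl group on one end and only hydrogens on the other. And the right-hand molecule? It is a methyl ketone with a triple bond between C3 and C8. C3 bears the acetyl group, and C8 is the terminal carbon, with a single hydrogen on it. Now see which ends meet. The phenyl-bearing C9 meets the acetyl-bearing C3, and the methylene end C6 meets the hydrogen-bearing C8.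

The step drawn here, read from left to right, is a 1,3-dipolar cycloaddition of an azomethine ylide to an alkyne.

Which bonds change, then? Two bonds form: C9-C3 and C6-C8. No bond breaks as drawn. C9-N5 drops to a single bond, and C3-C8 drops to a double bond. C6-N5 is drawn as a single bond on both sides of the arrow. What becomes of the formal charges? The drawn product has none: N5 now has three single bonds, to its methyl group, to C6 and to C9.

Walk around the product and you can check this atom by atom. C3, C8, C6, N5 and C9 make up a ring of five atoms, and the one double bond of that ring lies between C3 and C8. The acetyl group is still on C3, right next to the ring's double bond. C8 keeps its hydrogen, and C6 keeps its two. The methyl group is still on N5. C9 keeps its phenyl group and its hydrogen, and it is the one stereocentre drawn in the product.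

At the saddle point, the reacting atoms form a ring of five atoms.

At B3LYP-D3(BJ)/def2-SVP in the gas phase: electronic energies, counted from the complex of the two partners; a bond's progress is the share made of its change in Wiberg bond order between the path's two ends. The barrier comes to 1.7 kcal/mol, the reaction energy to -72.7 kcal/mol. The saddle point in numbers: C9-C3 2.86 Å (bond order 0.08) and C6-C8 2.34 Å (bond order 0.26). The 123 steps of its class, computed alike, have a median of 21% for how far the two forming bonds have come at the saddle point, and eight of ten lie between 15% and 23%; here it is 13% on the mean: this step lies under the lower end of that span. Up to a reaction energy of -67.2 kcal/mol, their median, these steps make up the more downhill half, with saddle points at a median of 19%; the other half at 22%: in this class the bonds have come less far at the saddle points of the more downhill steps; this step is of the more downhill half. Three classes, computed alike and ordered by their median reaction energies, each with that median and, behind it, the median of how far the bonds have come at its saddle points: this step's own class, 123 steps: -67.2 kcal/mol, 21%; 68 steps of the kind a [2+2] cycloaddition of two ketenes to a cyclobutane-1,3-dione: -27.8 kcal/mol, 39%; 508 steps of the kind a [1,5]-sigmatropic hydrogen shift: -3.4 kcal/mol, 49%. A next step of this step's class has 6 points to allow for around the class's median: eight of ten or more of its steps keep within that; less far the more downhill that next step is.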